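Bonds to make and break, read off `C[C:3]#[N+:7][C-:9](F)[CH:1]=[CH2:4]>>C[C:3]1=[N:7][C:9](F)=[CH:1][CH2:4]1`: C3-C4 forms, and that is the one new bond. As drawn, from left to right, this step is a 1,5-electrocyclisation of a C-vinyl nitrile ylide. Left side: an open chain, the nitrile ylide, with a formal plus on N7 and a formal minus on C9. C3 carries a methyl group and the triple bond to nitrogen. C9 carries the fluorine and links N7 to the vinyl group, whose inner carbon is C1 and whose methylene end is C4. Right side: a neutral five-membered ring holding one nitrogen. Nothing is gone on that side as a bond; what remains is changes of order. C1-C4 drops to a single bond and C9-C1 rises to a double bond. The triple bond at C3 is now a double bond to nitrogen. In the ring, C4 is a methylene between C3 and C1, and the fluorine stands on the doubly bonded C9. The geometries come from B3LYP-D3(BJ)/def2-SVP and stay the same at both levels; the energies are electronic, in the gas phase; by reaction energy is meant the difference between the reactant and the product, each at its lowest located minimum. At B3LYP-D3(BJ)/def2-SVP this step's reaction energy is -45.0 kcal/mol; at B3LYP-D3(BJ)/def2-TZVP it is -43.7 kcal/mol; the shift is +1.3 kcal/mol. Among the 99 steps counted for this class, the median shift is +1.2 kcal/mol, with eight of ten between +0.6 kcal/mol and +1.9 kcal/mol; this step is among those counted and lies inside that span. Given a further step of the class, the class's rule gives that step's reaction energy at B3LYP-D3(BJ)/def2-TZVP as the one at B3LYP-D3(BJ)/def2-SVP plus 1.2 kcal/mol, usually to within 0.7 kcal/mol, that span's farthest reach from its median; that margin is on the change of level alone. This step by the rule: -45.0 kcal/mol plus 1.2 kcal/mol comes to -43.8 kcal/mol, where B3LYP-D3(BJ)/def2-TZVP gives -43.7 kcal/mol; the two values lie 0.1 kcal/mol apart, inside the margin.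

How often such an estimate holds was counted on some computed cases of the class; for further cases it may hold less often.

This step's reaction energy is better taken from ωB97M-V/def2-TZVP, which on the same geometries gives -53.9 kcal/mol.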